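Could you walk me through what this ylide and this alkyne become, atom by atom?

Gladly: take the drawing, `C/[N+:8]([CH2-:4])=[CH:3]/C#N.C[C:2]#[C:9]CO>>C[N:8]1[CH2:4][C:9](CO)=[C:2](C)[C@H:3]1C#N`, and look at which groups sit on the reacting atoms. As drawn, from left to right, this step is a 1,3-dipolar cycloaddition of an azomethine ylide to an alkyne. The ylide, `[CH2-:4]/[N+:8](C)=[CH:3]\C#N`, has three atoms in play. C3 carries one hydrogen and the cyano group and is drawn double to N8; N8 carries a methyl group and the formal positive charge; C4 is a methylene end with the formal negative charge, drawn single to N8. The partner, `C[C:2]#[C:9]CO`, has the triple bond C2-C9, with a methyl group on C2 and a hydroxymethyl group on C9. On the other side stands one molecule, `C[C:2]1=[C:9](CO)[CH2:4][N:8](C)[C@@H:3]1C#N`, a five-membered ring with one nitrogen and one carbon-carbon double bond in it. Two bonds are new: C3-C2 joins the cyano-bearing carbon to the methyl-bearing alkyne carbon, and C4-C9 joins the methylene end to the carbon with the hydroxymethyl group. No drawn bond is gone outright, but C2-C9, triple in the alkyne, stands double in the product, and the double bond from C3 to nitrogen stands single. The product carries neither of the ylide's formal charges. C3 is drawn with one defined configuration in the product.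

One set of geometries, optimised at B3LYP-D3(BJ)/def2-SVP, serves both levels; by reaction energy is meant the difference between the separate, relaxed molecules of the two sides; all energies are electronic energies in the gas phase. For this step the calculation gives a reaction energy of -72.9 kcal/mol at B3LYP-D3(BJ)/def2-SVP and of -76.7 kcal/mol at ωB97M-V/def2-TZVP, a shift of -3.8 kcal/mol. Among the 482 steps counted for this class, the shift has a median of -3.8 kcal/mol, eight of ten from -5.5 kcal/mol to -1.4 kcal/mol; this step, one of those counted, lies inside that span. Given a further step of the class, the class's rule gives its reaction energy at ωB97M-V/def2-TZVP as the one at B3LYP-D3(BJ)/def2-SVP less 3.8 kcal/mol, with a margin of 2.4 kcal/mol, that span's farthest reach from its median; such a margin covers the move from one level to the other and says nothing of the error left at the second. On this step -72.9 kcal/mol less 3.8 kcal/mol gives -76.7 kcal/mol, which is the value computed at ωB97M-V/def2-TZVP to the tenth.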